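What the forecaster could see was a pair of structures, the bonds that change, the level and the medium; what it could not see was any number from the calculation. The step in question is `COC[C:5](=[C:7]=[O:2])[C:9](C)=[O:4].C[C:8]#[C:6]C>>COC[c:5]1[c:7](=[O:2])[c:6](C)[c:8](C)[o:4][c:9]1C`. The step drawn here, read from left to right, is a [4+2] cycloaddition of an alpha-oxoketene with an alkyne to a 4H-pyran-4-one. Partner A is `COC[C:5](=[C:7]=[O:2])[C:9](C)=[O:4]`, which bears O2, O4, C5, C7 and C9, and partner B is `C[C:8]#[C:6]C`, which bears C6 and C8. In partner A, C5 carries a methoxymethyl group and two other carbons: C7, the central carbon of the ketene unit with its double bond to O2, and C9, the carbonyl carbon of an acetyl group with O4 on it. In partner B, C6 and C8 are joined by a triple bond, and each of them carries a methyl group. As drawn, two bonds form, O4-C8 and C7-C6. The product holds a six-membered ring with one oxygen in it.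

The forecaster reasoned that O4, C9, C5 and C7 would act as a four-atom diene and that the alkyne would be the two-carbon partner. The forecaster argued that the ketene carbon C7 would be the strongly electrophilic end of that diene, and that it would engage first. The alkyne carbon C6 was thought to be the nucleophilic partner of C7. The forecaster assumed that the methyl groups on the alkyne would roughly cancel, with a slight gain in nucleophilicity against a slight hindrance to approach. The forecaster thought the methoxymethyl group would be mainly a spectator. An unactivated alkyne should be a poor partner, and it would have to bend away from its linear shape. Bringing two partners together should add its own cost to the free energy. The forecaster inferred a figure for the barrier above the encounter complex from these costs. The forecaster pictured C7-C6 as partly formed at the transition state, and it pictured O4-C8 as barely begun, with a guessed length for each. The forecaster thought that the ketene and the alkyne would be moderately distorted. The forecaster concluded that one partly formed bond, one mostly unformed bond and this distortion would make the transition state central.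

The calculation locates a saddle point on the way from the complex of the two partners to the product, with a single imaginary frequency of 327i cm-1. The path runs in one stage. For the energies, unless something else is named, an energy here is a free energy (low modes after Grimme, 1 atm) at ωB97M-V/def2-TZVP on geometries from B3LYP-D3(BJ)/def2-SVP in the gas phase, and a barrier is counted from the complex of the two partners. The step as a whole comes to a reaction energy of -45.6 kcal/mol in free energy (low modes after Grimme, 1 atm) between the minima at the two ends of the path at ωB97M-V/def2-TZVP//B3LYP-D3(BJ)/def2-SVP in the gas phase. How high is the saddle point? On the geometries optimised at B3LYP-D3(BJ)/def2-SVP, the saddle point's and those of the minima on both sides, the barrier in free energy (low modes after Grimme, 1 atm) above the complex of the two partners in the gas phase comes to 22.5 kcal/mol at B3LYP-D3(BJ)/def2-SVP, 21.1 kcal/mol at B3LYP-D3(BJ)/6-31G(d), 29.0 kcal/mol at M06-2X/def2-TZVP, 29.3 kcal/mol at ωB97X-D/def2-TZVP and 28.0 kcal/mol at ωB97M-V/def2-TZVP. The blind forecast of 27.0 kcal/mol for the barrier in free energy (low modes after Grimme, 1 atm) above the complex of the two partners at ωB97M-V/def2-TZVP//B3LYP-D3(BJ)/def2-SVP in the gas phase lies 1.0 kcal/mol under the calculated value and counts as a hit.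

The geometry of the saddle point comes next, and the new carbon-carbon contact is the place to start. The optimised structure has a C7-C6 distance of 1.89 Å at the transition state. The forecast of 2.15 Å for C7-C6 is 0.26 Å longer than the calculated value. On the oxygen side of the ring, the same structure has an O4-C8 distance of 2.39 Å. The forecast of 2.60 Å for O4-C8 is 0.21 Å longer than the calculated value. In the closed ring the two contacts stand at an O4-C8 distance of 1.36 Å at the product end of the path and a C7-C6 distance of 1.48 Å.

The electrons are the remaining question. The bond orders are of Wiberg's kind, in the IAO basis and the charges are IAO charges, at B3LYP-D3(BJ)/def2-SVP. Between the two molecules, partner A has taken up 0.30 e of charge at the transition state, and partner B has given up 0.30 e of charge at the transition state. The motion across the saddle point is divided unevenly between the two contacts. Of the stretching of the two forming bonds in the imaginary mode, C7-C6 makes up 85%. At the saddle point the two new contacts stand at C7-C6 with a bond order of 0.46 at the transition state and O4-C8 with a bond order of 0.10. Inside partner A the structure shows C5-C7 with a bond order of 1.40, C9-C5 with a bond order of 1.17 and O4-C9 with a bond order of 1.65, and partner B keeps C8-C6 with a bond order of 2.32. How far along the path does this structure stand? C7-C6 has made 43% of its change in bond order, and O4-C8 has made 10% of its change in bond order. Put as one figure, the two forming bonds have made 26% of their change in bond order on average. The blind forecast that the transition state would be central does not hold: this is an early transition state.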